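Begin with me at the reactant end of the path, before any bond has started to change, where you still have two separate molecules. The reaction as drawn is `C/[N:7]=[N+:8](\C)[N-:4]c1ccccc1F.Br[C:9]#[CH:6]>>C[N:7]1[N:8](C)[N:4](c2ccccc2F)[C:9](Br)=[CH:6]1`. As drawn, from left to right, this step is a 1,3-dipolar cycloaddition of an azimine to an alkyne.

What do you have in front of you? On the left stands the azimine, a chain of three nitrogens: N7, N8 and N4. N7 carries a methyl group and is drawn with a double bond to N8. N8 carries a methyl group of its own and the formal positive charge. N4 carries the formal negative charge and a phenyl ring, and that ring has a fluorine on the carbon neighbouring the one bound to N4. The other molecule is the alkyne: two carbons joined by a triple bond, with a bromine on C9 and a hydrogen on C6.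

Which atoms have to meet? Read that off the product on the right. There N7 is bound to C6 and N4 is bound to C9. So N7-C6 forms and N4-C9 forms: two new bonds, one at each end of the nitrogen chain.

And the bonds that are already there? N7-N8 drops to a single bond. C6-C9 goes from a triple bond to a double bond. Every link between atoms on the left is still present on the right, and the product is drawn with no formal charges at all. Now walk round the product: N7, N8, N4, C9, C6 and back to N7. That makes a ring of five atoms.

What sits at the reacting atoms? At the new N7-C6 bond, the nitrogen end carries its methyl group and the carbon end its hydrogen. At the new N4-C9 bond, the nitrogen end carries the fluorophenyl ring and the carbon end the bromine. Bromine and fluorophenyl ring therefore stand on neighbouring ring atoms of the product, and N8 keeps its methyl group between N7 and N4.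

Between the two ends of the path lies the saddle point, and there the reacting atoms form a ring of five atoms. How high does it lie, and how far have the two new bonds come when you reach it?

Counted from the complex of the two partners, the energies are electronic, at B3LYP-D3(BJ)/def2-SVP in the gas phase; how far a bond has come is measured by the share made of its change in Wiberg bond order from end to end of the path. The step has a barrier of 16.5 kcal/mol and a reaction energy of -53.0 kcal/mol. The saddle point in numbers: N7-C6 2.02 Å (bond order 0.39) and N4-C9 2.41 Å (bond order 0.23). There the two forming bonds have come 29% of their way on the mean; in its class, 158 steps computed alike, the median is 30% and eight of ten lie between 28% and 32%: this step lies at the lower edge of that span, within a point of its end. Halved at the median of their reaction energies, -51.5 kcal/mol, these steps show a median of 29% at the saddle points of the more downhill half and of 30% in the other half: within a point of each other: in this class the two halves do not part; this step is of the more downhill half. Beside two other classes computed alike, from the most downhill on, each with its median reaction energy and the median of how far the bonds have come at its saddle points: this step's class, 158 steps: -51.5 kcal/mol, 30%; a transfer of two hydrogens from an amine borane to an imine, 36 steps: -19.1 kcal/mol, 38%; an electrocyclic ring opening of a cyclobutenone to a vinylketene, 632 steps: -1.5 kcal/mol, 59%. Within 2 points of the median of this step's class: there lie eight of ten or more of its steps, and so much a next step of the class has to allow for.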